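Two bonds have to break in `C[Si](C)(C)C[C@@H:2]1[CH2:3][O:7][C:6]1=O>>C[Si](C)(C)C[CH:2]=[C:6]=O.[CH2:3]=[O:7]`: C2-C3 and O7-C6. As drawn, from left to right, this step is a [2+2] cycloreversion of a beta-lactone to a ketene and a carbonyl compound. The reactant is a four-membered lactone with one substituent, a trimethylsilylmethyl group. The ring atoms in sequence are C2, C3, O7 and C6, with C6 also bonded to C2. C6 is the carbonyl carbon, doubly bonded to an oxygen outside the ring, and O7 is the ring oxygen of the ester link. C3 is a methylene carbon. C2 is a stereocentre, carrying one hydrogen and the methylene end of the trimethylsilylmethyl group, whose silicon bears three methyl groups. The product side consists of two separate molecules. One is the ketene `C[Si](C)(C)C[CH:2]=[C:6]=O`, in which C2-C6 rises to a double bond and C6 has two double bonds, one to C2 and one to its oxygen. C2 carries three substituents in this molecule and is a stereocentre no longer. The other is formaldehyde, `[CH2:3]=[O:7]`, in which C3-O7 rises to a double bond. Each new bond of the product side is a second bond between atoms that are already joined in the lactone. Only the level of the energy changes: the geometries are those of B3LYP-D3(BJ)/def2-SVP; by reaction energy is meant the difference between the separate, relaxed molecules of the two sides; electronic energies in the gas phase are used throughout. This step's reaction energy is 37.9 kcal/mol at M06-2X/def2-TZVP and 39.2 kcal/mol at ωB97M-V/def2-TZVP: a shift of +1.3 kcal/mol. Among the 167 steps counted for this class, shifts run from +1.0 kcal/mol to +2.1 kcal/mol in eight cases of ten, with a median of +1.6 kcal/mol; this step, one of those counted, lies inside that span. For a further step of this class, the class's rule gives its reaction energy at ωB97M-V/def2-TZVP as the one at M06-2X/def2-TZVP plus 1.6 kcal/mol, with a margin of 0.6 kcal/mol, as far as that span reaches from the median; the margin tells how well the one level can stand in for the other in this class, not how accurate either is. This step by the rule: 37.9 kcal/mol plus 1.6 kcal/mol comes to 39.5 kcal/mol, where ωB97M-V/def2-TZVP gives 39.2 kcal/mol; the difference, 0.3 kcal/mol, is inside the margin.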